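`CC[C:2]#[N+:1][N-:7][C:5](OC)=[O:6]`

An ethyl group sits on C2 and a methoxy group sits on C5 in the reaction as drawn: `CC[C:2]#[N+:1][N-:7][C:5](OC)=[O:6]>>CC[c:2]1[n:1][n:7][c:5](OC)[o:6]1`.

The step drawn here, read from left to right, is a ring closure of an N-acyl nitrile imine to a 1,3,4-oxadiazole. The ring closes through the carbonyl oxygen of the alkoxycarbonyl group on nitrogen, not through that group's alkoxy oxygen.

The reactant `CC[C:2]#[N+:1][N-:7][C:5](=[O:6])OC` is an open chain. In it, C2 is triple-bonded to N1, which carries a formal positive charge, while N7 carries a formal negative charge. C5 is the carbonyl carbon and O6 is its carbonyl oxygen. The product `CC[c:2]1[n:1][n:7][c:5](OC)[o:6]1` is a five-membered ring of two nitrogens, two carbons and one oxygen, and it carries no formal charges. The one new bond is C2-O6, which joins the carbon of the triple bond to the carbonyl oxygen. No link between two atoms is gone on the product side. C5-O6 drops to a single bond and N7-C5 rises to a double bond. C2-N1, a triple bond on the left, is a double bond in the ring once its bonds are written out one by one.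

A single level serves throughout, B3LYP-D3(BJ)/def2-SVP in the gas phase, for geometries and harmonic frequencies too; for both reaction energies the reactant side's energy is taken off the product side's: a difference between the reactant and the product, each at its lowest located minimum; the class is one in which one molecule becomes another. This step's reaction energy is -21.9 kcal/mol in electronic energy and -20.2 kcal/mol with zero-point energy: a correction of +1.7 kcal/mol. Every vibration keeps some energy even at absolute zero, its zero-point energy; no molecule is gained or lost here, so the correction reflects stiffer or softer vibrations, not more or fewer of them. Taking every class together, over 14,077 computed steps in which one molecule becomes another, none larger than 26 non-hydrogen atoms, the median of the corrections is 0.0 kcal/mol and four in five fall between -0.9 kcal/mol and +1.8 kcal/mol; a step of an unknown class can go by its electronic reaction energy alone, give or take 1.8 kcal/mol. Narrowed to this class (134 counted steps) the median correction is +1.6 kcal/mol and four in five fall between +1.5 kcal/mol and +1.9 kcal/mol; this step lies inside that range. The finer rule puts the reaction energy with zero-point energy of a further step of the class at its electronic reaction energy plus 1.6 kcal/mol, margin 0.3 kcal/mol (how far that range reaches from its median); a margin here is on the correction alone, not on the reaction energy's own accuracy. Here the rule by the count of molecules leaves -21.9 kcal/mol as it stands, and the calculation gives -20.2 kcal/mol: a gap of 1.7 kcal/mol, inside that rule's margin of 1.8 kcal/mol. The class's rule yields -21.9 kcal/mol plus 1.6 kcal/mol, that is -20.3 kcal/mol, and leaves 0.1 kcal/mol to the computed -20.2 kcal/mol: inside the class's margin of 0.3 kcal/mol; on this step the class's rule is the closer of the two. With the geometries unchanged, a better level, ωB97M-V/def2-TZVP, gives this step an electronic reaction energy of -29.8 kcal/mol.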